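On seeing `Br[C:7]([CH:2]=[CH2:5])=[CH2:3].C[Si](C)(C)C[CH:8]=[O:4]>>C[Si](C)(C)C[C@H:8]1[CH2:3][C:7](Br)=[CH:2][CH2:5][O:4]1`, the forecaster judged the aldehyde carbonyl a poor partner for a diene. As drawn, from left to right, this step is a hetero-Diels-Alder reaction of a diene with a heterodienophile. Partner A is `[CH2:5]=[CH:2][C:7](=[CH2:3])Br`, which bears C2, C3, C5 and C7, and partner B is `C[Si](C)(C)C[CH:8]=[O:4]`, which bears O4 and C8. Read off the drawing, two bonds form, C3-C8 and C5-O4, and they close a six-membered ring that holds C8, C3, C7, C2, C5 and O4. In the drawn product, C8-O4, C3-C7 and C2-C5 are single bonds and C7-C2 is the one double bond of the ring, with the bromine on C7 and the trimethylsilylmethyl group on C8.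

The forecaster thought the carbonyl would stay unactivated with no Lewis acid present. It reasoned that the bromine on C7 would withdraw electron density inductively and would do little to raise the highest occupied orbital of the diene. The electronic match between the partners was thought to be modest. The forecaster assumed that the trimethylsilylmethyl group would donate mildly toward C8 and would make that carbon a weaker electrophile. The forecaster concluded that all of this would weigh on the barrier.

The forecaster pictured C3 as the nucleophilic diene terminus and C8 as the electrophilic carbonyl carbon. It reasoned that C3-C8 would run ahead of C5-O4. It thought O4 would be the less reactive end of the carbonyl. A developing charge would be best stabilised once the carbon-carbon bond had progressed. C3-C8 was thought to be the tighter contact at the transition state, and C5-O4 should be noticeably the looser one. The forecaster argued that both new bonds would still be short of their final lengths and that the diene would be only partly flattened. The forecaster concluded that the transition state would sit roughly midway between reactants and product and would count as central.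

Now the energies. Here the level is ωB97M-V/def2-TZVP//B3LYP-D3(BJ)/def2-SVP in the gas phase, energies are told in electronic energy and a barrier is measured from the separated molecules, save where something else is named. Across the step as a whole the calculation places a -26.4 kcal/mol reaction energy at ωB97M-V/def2-TZVP//B3LYP-D3(BJ)/def2-SVP in the gas phase, in electronic energy, between the separate, relaxed molecules of the two sides. For the climb to the transition state, one set of structures, the saddle point and the minima on both sides as optimised at B3LYP-D3(BJ)/def2-SVP, gives a barrier in electronic energy above the separated molecules in the gas phase of 20.4 kcal/mol at B3LYP-D3(BJ)/def2-SVP, 26.5 kcal/mol at M06-2X/def2-TZVP, 21.8 kcal/mol at PBE0-D3(BJ)/def2-TZVP, 23.8 kcal/mol at ωB97X-D/def2-SVP and 26.4 kcal/mol at ωB97M-V/def2-TZVP. The blind forecast of 27.0 kcal/mol for the barrier in electronic energy above the separated molecules at ωB97M-V/def2-TZVP//B3LYP-D3(BJ)/def2-SVP in the gas phase came out 0.6 kcal/mol too high, which counts as a hit.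

The frontier orbitals of the separate partners come next. Partner A has the HOMO of partner A at -6.8 eV at B3LYP-D3(BJ)/def2-SVP and the LUMO of partner A at -1.3 eV at B3LYP-D3(BJ)/def2-SVP. Partner B has the HOMO of partner B at -6.8 eV at B3LYP-D3(BJ)/def2-SVP and the LUMO of partner B at -0.6 eV at B3LYP-D3(BJ)/def2-SVP. The gap from the HOMO of partner A to the LUMO of partner B at B3LYP-D3(BJ)/def2-SVP, 6.2 eV, is larger than the gap from the HOMO of partner B to the LUMO of partner A at B3LYP-D3(BJ)/def2-SVP, 5.5 eV. The barrier can also be split into the cost of deforming each partner and the attraction between the deformed pair. The 27.7 kcal/mol of electronic energy to distort partner A, the 13.2 kcal/mol of electronic energy to distort partner B and the electronic interaction energy of -20.5 kcal/mol between them add up to the barrier of 20.4 kcal/mol in electronic energy above the separated molecules at B3LYP-D3(BJ)/def2-SVP in the gas phase. The surrounding medium enters next. The barrier, counted from the separated molecules, rises by 1.7 kcal/mol on the way from the gas phase into the SMD (solvation model based on density) continuum model of acetonitrile, at B3LYP-D3(BJ)/def2-SVP, in electronic energy. The barrier, counted from the separated molecules, moves by 0.9 kcal/mol on the way from the gas phase into the SMD (solvation model based on density) continuum model of toluene, at B3LYP-D3(BJ)/def2-SVP, in electronic energy: the two values count as about the same.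

The path itself is the next question. Along the path the bonds change in one stage. The optimised structure has a C3-C8 distance of 2.07 Å at the transition state. The forecast of 2.05 Å for C3-C8 came out 0.02 Å too short, which counts as a hit. For the carbon-oxygen contact the same structure shows a C5-O4 distance of 1.98 Å. The forecast of 2.35 Å for C5-O4 came out 0.37 Å too long. The path closes with a C3-C8 distance of 1.54 Å at the product end of the path and a C5-O4 distance of 1.41 Å.

By bond order is meant the Wiberg bond order in the IAO basis, by charge the IAO charge, at B3LYP-D3(BJ)/def2-SVP. The bond order of C5-O4 at the transition state, 0.39, is smaller than that of C3-C8, 0.46. Within the reacting framework the calculation has a C7-C2 bond order of 1.40 at the transition state, a C3-C7 bond order of 1.40 and a C2-C5 bond order of 1.45. The carbonyl stands with a C8-O4 bond order of 1.39. On the charges, partner A has given up 0.14 e of charge at the transition state, and partner B has taken up 0.14 e of charge at the transition state. How far have the two new bonds come? C3-C8 stands at 47% of its change in bond order at the transition state, and C5-O4 stands at 40% of its change in bond order. On average the two forming bonds stand at 43% of their change in bond order, with a synchronicity of 0.91 at the transition state. The blind forecast that the transition state would be central holds: this is a central transition state.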